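In `CCC(=O)[N-:8][N+:1](C)=[CH2:3]` the propanoyl group sits on N8, which carries the formal negative charge. N8 is bonded to N1, which bears a methyl group and the formal positive charge, and N1 is double-bonded to the methylene carbon C3. In `C1CC1[C:7]#[CH:5]` the triple bond joins C7, which bears the cyclopropyl group, to the terminal carbon C5.

These two molecules can meet in two orientations. On the path named substituted carbon at nitrogen, `CCC(=O)[N-:8][N+:1](C)=[CH2:3].C1CC1[C:7]#[CH:5]>>CCC(=O)[N:8]1[N:1](C)[CH2:3][CH:5]=[C:7]1C1CC1`, the new bonds are C3-C5 and N8-C7. On the path named substituted carbon at carbon, `CCC(=O)[N-:8][N+:1](C)=[CH2:3].C1CC1[C:7]#[CH:5]>>CCC(=O)[N:8]1[N:1](C)[CH2:3][C:7](C2CC2)=[CH:5]1`, the new bonds are C3-C7 and N8-C5. On both paths C3-N1 drops to a single bond and C5-C7 drops from a triple to a double bond. Each product holds a five-membered ring. The cyclopropyl group stands on the ring carbon bonded to the nitrogen with the propanoyl group in `CCC(=O)N1C(C2CC2)=CCN1C`, and on the ring carbon bonded to the methylene carbon in `CCC(=O)N1C=C(C2CC2)CN1C`.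

The forecaster reasoned that C3 would act as the electrophilic end and N8 as the nucleophilic end. It argued that the frontier orbitals of the alkyne would be weighted toward C5. It judged that C7 would bear partial positive charge best, with the cyclopropyl group beside it. The forecaster thought that bonding N8 to C7 would push the cyclopropyl group toward the propanoyl group on the same nitrogen. The forecaster expected that pairing N8 with C5 and C3 with C7 would be the better match, and that the substituted carbon at carbon path would have the lower barrier. The forecaster reasoned that the propanoyl group would temper N8, and it reasoned that this would limit the gap between the barriers.

What follows is electronic energy at ωB97M-V/def2-TZVP on geometries from B3LYP-D3(BJ)/def2-SVP in the gas phase, with each barrier counted from the separated molecules, wherever nothing else is named. The blind forecast that the substituted carbon at carbon path would have the lower barrier holds: the barrier in electronic energy above the separated molecules at ωB97M-V/def2-TZVP//B3LYP-D3(BJ)/def2-SVP in the gas phase on the substituted carbon at carbon path, 11.7 kcal/mol, is lower than that on the substituted carbon at nitrogen path, 13.3 kcal/mol. On the gap between the two barriers, the blind forecast of 2.5 kcal/mol for the gap by which the substituted carbon at carbon path would lie below the other, both barriers taken in electronic energy above the separated molecules at ωB97M-V/def2-TZVP//B3LYP-D3(BJ)/def2-SVP in the gas phase, came out 0.9 kcal/mol too large, which counts as a hit.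

The saddle points can now be taken one at a time, and charges are IAO charges and bond orders are Wiberg bond orders in the IAO basis, at B3LYP-D3(BJ)/def2-SVP. The substituted carbon at nitrogen path has lengths of 2.15 Å for C3-C5 and 2.49 Å for N8-C7 at the transition state of the substituted carbon at nitrogen path. At this saddle point, C3-C5 is further along than N8-C7 at the transition state of the substituted carbon at nitrogen path. The substituted carbon at carbon path has lengths of 2.18 Å for C3-C7 and 2.35 Å for N8-C5 at the transition state of the substituted carbon at carbon path. As for the place of each saddle point along its path, the transition state is early in both paths.

Set side by side, the barrier in electronic energy above the separated molecules at ωB97M-V/def2-TZVP//B3LYP-D3(BJ)/def2-SVP in the gas phase of the substituted carbon at nitrogen path lies 1.6 kcal/mol above that of the substituted carbon at carbon path. With that gap in view, the substituted carbon at carbon path is favoured over the substituted carbon at nitrogen path, of the paths computed.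

The charges at the two saddle points can be compared atom by atom, beginning with C3. The charge on C3 at the transition state of the substituted carbon at nitrogen path, -0.14 e, is more positive than that at the transition state of the substituted carbon at carbon path, -0.17 e. At N8, the charge on N8 at the transition state of the substituted carbon at carbon path, -0.32 e, is more positive than that at the transition state of the substituted carbon at nitrogen path, -0.35 e. The carbons of the triple bond carry -0.27 e on C5 at the transition state of the substituted carbon at nitrogen path and 0.02 e on C7. The same two carbons carry -0.21 e on C5 at the transition state of the substituted carbon at carbon path and -0.06 e on C7.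

The two ring products come next. For this pair, the reaction energy in electronic energy between the separate, relaxed molecules of the two sides at ωB97M-V/def2-TZVP//B3LYP-D3(BJ)/def2-SVP in the gas phase on the substituted carbon at carbon path, -63.0 kcal/mol, and that on the substituted carbon at nitrogen path, -63.1 kcal/mol, are about the same. The barriers can also be read from the energies of the geometry optimisations themselves. The barrier in electronic energy above the separated molecules at B3LYP-D3(BJ)/def2-SVP in the gas phase on the substituted carbon at carbon path, 8.0 kcal/mol, and that on the substituted carbon at nitrogen path, 8.2 kcal/mol, are about the same.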